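The first thought on seeing the structures goes to the two ends of a three-atom chain and to a carbon-carbon triple bond facing them: `[N-:1]=[N+:5]=[O:2].FC(F)(F)c1ccc([C:6]#[CH:4])cc1>>FC(F)(F)c1ccc(-[c:6]2[n:1][n:5][o:2][cH:4]2)cc1`.

The step drawn here, read from left to right, is a 1,3-dipolar cycloaddition of nitrous oxide to an alkyne.

Partner A is `[N-:1]=[N+:5]=[O:2]`, which bears N1, O2 and N5, and partner B is `[CH:4]#[C:6]c1ccc(C(F)(F)F)cc1`, which bears C4 and C6.

In the chain, N5 stands between N1 and O2. C4 carries the hydrogen of the alkyne, and C6 carries the benzene ring with the trifluoromethyl group. Two bonds form, O2-C4 and N1-C6, and the product holds a ring of five atoms: C6, N1, N5, O2 and C4.

The forecaster reasoned that this dipole would be a reluctant one. It judged that the terminal nitrogen would be a weak nucleophile and that the oxygen would be a poor electrophilic end, though it probably had the roles reversed, since in nitrous oxide the oxygen is usually the nucleophilic end and the terminal nitrogen the electrophilic one. It argued that the stabilization of the dipole would have to be given up before either new bond gained much strength. The forecaster expected a terminal alkyne to be a stiff partner as well, since bending its linear carbons toward the ring shape should cost energy early. It concluded that both features would push the barrier up. The trifluoromethyl group was thought to draw electron density from the alkyne through the ring. The forecaster expected C4 to become a slightly better acceptor for the oxygen. It judged the net effect on the barrier to be small and mildly lowering. The forecaster reasoned that the aryl group on C6 would spread the partial charge building there. It concluded that N1-C6 should be the tighter contact at the transition state and that O2-C4 should be the looser one. The forecaster judged that a ring keeping its oxygen-nitrogen bond would release a limited amount of energy. It concluded that the transition state would be central.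

The calculation locates a saddle point with a single imaginary frequency of 488i cm-1. Along the path the bonds change in one stage.

The height of the climb comes next. Unless something else is named, an energy here is an electronic energy at ωB97M-V/def2-TZVP on geometries from B3LYP-D3(BJ)/def2-SVP in the gas phase and a barrier is counted from the complex of the two partners. One figure for the climb is a barrier that comes to 24.6 kcal/mol above the separated molecules, in electronic energy at B3LYP-D3(BJ)/def2-SVP in the gas phase. The calculation then arrives at a barrier that comes to 32.4 kcal/mol above the complex of the two partners, in electronic energy at ωB97M-V/def2-TZVP//B3LYP-D3(BJ)/def2-SVP in the gas phase. The blind forecast of 27.0 kcal/mol for the barrier in electronic energy above the complex of the two partners at ωB97M-V/def2-TZVP//B3LYP-D3(BJ)/def2-SVP in the gas phase came out 5.4 kcal/mol too low.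

What does each partner pay to reach the saddle point? The electronic distortion energy of partner A at B3LYP-D3(BJ)/def2-SVP in the gas phase, 29.2 kcal/mol, is larger than that of partner B, 11.1 kcal/mol. Against these two costs stands an electronic interaction energy of -15.6 kcal/mol between the two distorted partners at the transition state at B3LYP-D3(BJ)/def2-SVP in the gas phase. Beyond the saddle point lies the closed ring, with a -42.4 kcal/mol reaction energy between the minima at the two ends of the path, in electronic energy at ωB97M-V/def2-TZVP//B3LYP-D3(BJ)/def2-SVP in the gas phase.

Now the geometry of the saddle point. The optimised structure has N1-C6 measuring 2.08 Å at the transition state. The forecast of 2.15 Å for N1-C6 came out 0.07 Å too long, which counts as a hit. The other contact is O2-C4 measuring 2.09 Å. The forecast of 2.35 Å for O2-C4 came out 0.26 Å too long. The finished ring has O2-C4 measuring 1.33 Å at the product end of the path and N1-C6 measuring 1.38 Å.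

The electrons come next. The bond orders are of Wiberg's kind, in the IAO basis and the charges are IAO charges, at B3LYP-D3(BJ)/def2-SVP. The bond order of O2-C4 at the transition state, 0.30, and that of N1-C6, 0.35, are about the same. Among the bonds already drawn in the partners, the calculation finds a bond order of 1.43 for O2-N5 at the transition state, a bond order of 2.14 for N5-N1 and a bond order of 2.42 for C4-C6. Between the partners, partner A has taken up 0.07 e of charge at the transition state, and partner B has given up 0.07 e of charge at the transition state.

How far have the new bonds come? O2-C4 stands at 25% of its change in bond order at the transition state, and N1-C6 stands at 29% of its change in bond order. N1-C6 and O2-C4 are about equally far along at the transition state. The motion across the saddle point is shared: O2-C4 makes up 46% of the stretching of the two forming bonds in the imaginary mode, and N1-C6 makes up 54% of the stretching of the two forming bonds in the imaginary mode. The two forming bonds have made 27% of their change in bond order on average at the transition state. The blind forecast that the transition state would be central does not hold: the transition state is early.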